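The forecaster thought at once of a ring closure. In `C[C:1](=[C:7]=[C:4]=[CH2:8])[C:3]#[CH:6]`, C1 carries a methyl group and two unsaturated arms. One arm runs through C7 and C4 out to the methylene end C8. The other is the ethynyl arm, through C3 to the terminal carbon C6. The product `C[C:1]1=[C:3]=[CH:6][CH2:8][C:4]#[C:7]1` is a six-membered ring, and the one new bond that closes it is C8-C6.

What would such a closure cost? The forecaster reasoned that both arms would have to bend toward each other and that this bending should cost energy. It thought that the developing ring and the delocalisation within it would offset part of that cost. The forecaster pictured the cumulene as a flexible and reactive arm, and it expected C8 to behave as a good radical-like site. The methyl group on C1 was thought to have only a small electronic effect. From all this the forecaster concluded that the climb should be of the kind met in related cyclisations of unsaturated chains.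

How close would the two termini be at the top? The forecaster argued that the new bond should be only partly made at the saddle point, so the two carbons were expected to stand well apart still.

Where on the way from reactant to product would the saddle point lie? The forecaster judged that the reorganisation of the skeleton would be large while the new bond would be only partly formed, and it concluded that the saddle point should be central.

Now to the geometry of the optimised structures. The reacting atoms form a ring of six atoms at the saddle point, and there the calculation finds C8-C6 at 2.08 Å at the transition state. On this distance, the forecast of 2.05 Å for C8-C6 came out 0.03 Å too short, which counts as a hit. Once the ring is closed, the bond is found with C8-C6 at 1.58 Å at the product end of the path.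

The next question is how far the bonding has moved at that point. For what comes next, the charges are IAO charges and the bond orders are of Wiberg's kind, in the IAO basis, at B3LYP-D3(BJ)/def2-SVP. The new contact shows a C8-C6 bond order of 0.50 at the transition state, and C8-C6 stands at 50% of its change in bond order. Around the ring, the cumulene arm has a C8-C4 bond order of 1.45 and a C1-C7 bond order of 1.38. The ethynyl arm has a C1-C3 bond order of 1.37 and a C6-C3 bond order of 2.28. The path has a single stage. The blind forecast that the transition state would be central holds: the saddle point is central.

Do the two termini change in charge as they meet? The methylene carbon carries -0.30 e on C8 at the reactant end of the path and -0.28 e on C8 at the transition state. The alkyne terminus carries -0.21 e on C6 at the reactant end of the path and -0.17 e on C6 at the transition state.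

What remains is the energy. A word on the convention: barriers are counted from the minimum at the reactant end of the path; unless something else is named they are given in electronic energy, in the gas phase, at M06-2X/def2-TZVP//B3LYP-D3(BJ)/def2-SVP. Across the whole step the computed structures yield a reaction energy in electronic energy between the minima at the two ends of the path at M06-2X/def2-TZVP//B3LYP-D3(BJ)/def2-SVP in the gas phase that comes to 54.3 kcal/mol. The closure itself has a 61.3 kcal/mol barrier in electronic energy above the minimum at the reactant end of the path at M06-2X/def2-TZVP//B3LYP-D3(BJ)/def2-SVP in the gas phase. As to the height of this climb, the blind forecast of 24.0 kcal/mol for the barrier in electronic energy above the minimum at the reactant end of the path at M06-2X/def2-TZVP//B3LYP-D3(BJ)/def2-SVP in the gas phase came out 37.3 kcal/mol too low.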